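In the diene `COC(=O)C1=CC=CC1`, written with labels as `COC(=O)[C:7]1=[CH:1][CH:5]=[CH:8]C1`, a five-membered carbon ring holds two conjugated double bonds, C7-C1 and C5-C8, joined through C1-C5. The methyl ester group sits directly on C7, one end of the diene, while the other end, C8, bears only a hydrogen; both ends are also tied to the ring's saturated methylene carbon. The second molecule, `[CH2:2]=[N:4]C`, is an imine whose double bond C2-N4 links an unsubstituted methylene carbon, C2, to a nitrogen, N4, that carries a methyl group. In the product `COC(=O)[C@:7]12[CH:1]=[CH:5][C@H:8]([CH2:2][N:4]1C)C2` the imine carbon is attached to the hydrogen-bearing end and the nitrogen to the ester-bearing end. Two bonds form, C8-C2 and C7-N4. Within the diene, C8-C5 drops to a single bond, C1-C7 drops to a single bond, and C5-C1 rises to a double bond; in the imine, C2-N4 drops to a single bond. C7 thereby becomes a carbon with four non-hydrogen neighbours, among them the ester group and the nitrogen. At the saddle point the reacting atoms form a ring of six atoms, and the arrangement located is the exo one. How high does this saddle point lie above the two molecules, and how does the number differ when the energy is evaluated anew at other levels on unchanged structures? For the energies a convention is needed: the level is B3LYP-D3(BJ)/def2-SVP in the gas phase and the energies are given in electronic energy, unless something else is named; a barrier is counted from the separated molecules. For the barrier, with the saddle point and the minima on both sides kept as optimised at B3LYP-D3(BJ)/def2-SVP, the barrier in electronic energy above the separated molecules in the gas phase comes to 21.0 kcal/mol at B3LYP-D3(BJ)/def2-SVP, 25.2 kcal/mol at B3LYP-D3(BJ)/def2-TZVP and 26.3 kcal/mol at ωB97X-D/6-311+G(d,p). What does the addition itself release or cost? At the geometry's own level the calculation finds a -13.5 kcal/mol reaction energy in electronic energy between the separate, relaxed molecules of the two sides at B3LYP-D3(BJ)/def2-SVP in the gas phase. A single point with the same functional gives a -5.9 kcal/mol reaction energy in electronic energy between the separate, relaxed molecules of the two sides at B3LYP-D3(BJ)/def2-TZVP//B3LYP-D3(BJ)/def2-SVP in the gas phase. The third level yields a -15.5 kcal/mol reaction energy in electronic energy between the separate, relaxed molecules of the two sides at ωB97X-D/6-311+G(d,p)//B3LYP-D3(BJ)/def2-SVP in the gas phase. The barriers can then be set against the geometry's own level, one level at a time. In electronic energy in the gas phase, the change from B3LYP-D3(BJ)/def2-SVP to B3LYP-D3(BJ)/def2-TZVP//B3LYP-D3(BJ)/def2-SVP raises the barrier, counted from the separated molecules, by 4.3 kcal/mol. In electronic energy in the gas phase, the change from B3LYP-D3(BJ)/def2-SVP to ωB97X-D/6-311+G(d,p)//B3LYP-D3(BJ)/def2-SVP raises the barrier, counted from the separated molecules, by 5.3 kcal/mol.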